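`C[C:5]1=C[C:9](C)=[C:2](C)[C:6]1=O`

A: The bonds change in a ring of four atoms at the saddle point: C5, C9, C2 and C6. The starting structure is `C[C:5]1=C[C:9](C)=[C:2](C)[C:6]1=O`, a five-membered ring ketone. C6 is the carbonyl carbon, and it is bonded to C5 on one side and to C2 on the other.

B: And what happens in the step?

A: C6-C5 breaks, which opens the five-membered ring. C5-C9 forms, so a three-membered ring closes from C5, C9 and the unlabelled ring carbon that lies between them. C2-C9 drops to a single bond. C6-C2 rises to a double bond. The product is `C[C:5]1=C[C:9]1(C)[C:2](C)=[C:6]=O`: C9 carries its methyl group and a side chain in which C2 is doubly bonded to C6 and C6 to oxygen.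

B: All in the same step, then. Where do the geometries come from?

A: The saddle point and the minima on both sides of it were optimised at B3LYP-D3(BJ)/def2-SVP. Every other level is a single point on those geometries.

B: Then two things are open. How high is the barrier at the geometry's own level, and what do the other levels make of it? Give me the convention before any energy.

A: Here it is: barriers are counted from the minimum at the reactant end of the path; unless something else is named they are given in electronic energy, in the gas phase, at B3LYP-D3(BJ)/def2-SVP.

B: Good. Now the height of the climb.

A: The calculation gives a barrier of 83.6 kcal/mol in electronic energy above the minimum at the reactant end of the path at B3LYP-D3(BJ)/def2-SVP in the gas phase.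

B: Next level?

A: There the calculation gives a barrier of 82.3 kcal/mol in electronic energy above the minimum at the reactant end of the path at M06-2X/def2-TZVP//B3LYP-D3(BJ)/def2-SVP in the gas phase.

B: And the third one?

A: For that one the calculation gives a barrier of 83.6 kcal/mol in electronic energy above the minimum at the reactant end of the path at ωB97M-V/def2-TZVP//B3LYP-D3(BJ)/def2-SVP in the gas phase.

B: What about the energy between the two ends of the path?

A: In the same order of levels, the calculation gives a reaction energy in electronic energy between the minima at the two ends of the path at B3LYP-D3(BJ)/def2-SVP in the gas phase that comes to 56.2 kcal/mol. Then comes a reaction energy in electronic energy between the minima at the two ends of the path at M06-2X/def2-TZVP//B3LYP-D3(BJ)/def2-SVP in the gas phase that comes to 50.8 kcal/mol. Then comes a reaction energy in electronic energy between the minima at the two ends of the path at ωB97M-V/def2-TZVP//B3LYP-D3(BJ)/def2-SVP in the gas phase that comes to 54.7 kcal/mol.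

B: Back to the barrier. How does each of the other levels stand against the geometry's own?

A: By the calculation, in electronic energy in the gas phase, the change from B3LYP-D3(BJ)/def2-SVP to M06-2X/def2-TZVP//B3LYP-D3(BJ)/def2-SVP lowers the barrier, counted from the minimum at the reactant end of the path, by 1.3 kcal/mol.

B: And the other one?

A: By the calculation, in electronic energy in the gas phase, the change from B3LYP-D3(BJ)/def2-SVP to ωB97M-V/def2-TZVP//B3LYP-D3(BJ)/def2-SVP moves the barrier, counted from the minimum at the reactant end of the path, by 0.0 kcal/mol, which counts as about the same.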